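I begin with the drawing: `FC(F)C[C:4](CC(F)F)=[O+:1][O-:5].FC(F)C[OH:7]>>FC(F)C[C:4](CC(F)F)([O:1][OH:5])[O:7]CC(F)F`. C4 carries two identical arms, each a methylene group with a difluoromethyl end. C4 is double-bonded to O1, and O1 is joined to O5, with a formal plus charge on O1 and a formal minus charge on O5. On the other molecule, O7 carries H7 and an arm of the same kind.

As drawn, from left to right, this step is an addition of the O-H bond of a single water or alcohol molecule across a carbonyl oxide, computed in the gas phase.

Partner A is `[O-:5][O+:1]=[C:4](CC(F)F)CC(F)F`, which bears O1, C4 and O5, and partner B is `[OH:7]CC(F)F`, which bears H7 and O7.

Now the bookkeeping. C4-O7 forms. O5-H7 forms. O7-H7 breaks. C4-O1 drops to a single bond. Do these changes run as one event? How long are the bonds at the saddle point? How far has each come? Which partner gives electrons? What does the bending of each partner cost?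

I take the event question straight away. The path runs in one stage. I move to the saddle point, where the optimised structure has 2.07 Å for C4-O7 and 1.32 Å for O5-H7 and 1.14 Å for O7-H7 at the transition state.

Next I need progress, and I fix the convention: charges are IAO charges and bond orders are Wiberg bond orders in the IAO basis, at B3LYP-D3(BJ)/def2-SVP. I take the carbon-oxygen bond now. C4-O7 has made 31% of its change in bond order at the transition state. Then the two bonds to H7. Along the path O5-H7 and O7-H7 change together. O5-H7 has made 34% of its change in bond order at the transition state. O7-H7 has made 31% of its change in bond order. I place the saddle point on the path. On average the three forming and breaking bonds stand at 32% of their change in bond order, and the saddle point is early.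

Electrons next. Partner A carries a net charge of 0.02 e on partner A at the transition state, and partner B carries a net charge of -0.02 e on partner B at the transition state.

I turn to energies. Unless the sentence names something else, read every energy as electronic energy at B3LYP-D3(BJ)/def2-TZVP on geometries from B3LYP-D3(BJ)/def2-SVP in the gas phase and every barrier as measured from the complex of the two partners. What does it cost to bend each partner into shape? The electronic distortion energy of partner B at B3LYP-D3(BJ)/def2-SVP in the gas phase, 17.3 kcal/mol, is smaller than that of partner A, 18.9 kcal/mol. The two bent partners meet with an electronic interaction energy of -44.2 kcal/mol between the two distorted partners at the transition state at B3LYP-D3(BJ)/def2-SVP in the gas phase.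

How high is the climb? The calculation gives a barrier of 12.6 kcal/mol at B3LYP-D3(BJ)/def2-TZVP//B3LYP-D3(BJ)/def2-SVP in the gas phase, in electronic energy, above the complex of the two partners.

Where does the step end? It ends with a reaction energy of -20.2 kcal/mol at B3LYP-D3(BJ)/def2-TZVP//B3LYP-D3(BJ)/def2-SVP in the gas phase, in electronic energy, between the minima at the two ends of the path.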